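I start where the forecaster started. It had the drawn structures, the bonds that change, the level and the medium. It had no computed number at all. I take the same drawing: `CC/[N:6]=[C:4](\C)[O:3][C:9](=O)c1ccccc1F>>CC[N:6]([C:4](C)=[O:3])[C:9](=O)c1ccccc1F`.

As drawn, from left to right, this step is a Mumm rearrangement.

I read the left side atom by atom. C9 is a carbonyl carbon, and it carries a benzene ring with a fluorine beside the point of attachment. C9 is also bonded to O3. O3 sits on C4. C4 carries a methyl group and a double bond to N6. N6 carries an ethyl group.

Now the right side. N6 holds C9 and C4 and the ethyl group. C4 is a carbonyl carbon with O3 as its oxygen. That settles the bookkeeping. N6-C9 forms. O3-C9 breaks. C4-N6 drops to a single bond. C4-O3 rises to a double bond.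

I have the changes. Now I follow the forecaster's reasoning, and I keep it apart from the numbers.

The forecaster reasoned that N6 would attack C9 as the bond to O3 was severed. It pictured a small ring through N6, C4, O3 and C9 at the transition state. It reasoned that this ring would make the step costly. The forecaster guessed a figure for that cost. It expected the forming and breaking bonds to be of similar length, with N6-C9 a little longer than O3-C9. The forecaster reasoned that the step would be exothermic, so the transition state should not be late. It concluded that the transition state would be central.

That is the whole forecast. I go to the calculation, one question at a time.

I begin with the bond that must break. The calculation has O3-C9 measuring 1.39 Å at the reactant end of the path. Next comes O3-C9 measuring 1.73 Å at the transition state. The forecast of 1.76 Å for O3-C9 was 0.03 Å too long, which counts as a hit.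

Now the bond that forms. The optimised structure has N6-C9 measuring 1.87 Å. The forecast of 1.88 Å for N6-C9 was 0.01 Å too long, which counts as a hit. The finished bond comes out with N6-C9 measuring 1.41 Å at the product end of the path.

Lengths are settled. I want the electrons next, and then the progress of each bond. By bond order is meant the Wiberg bond order in the IAO basis, by charge the IAO charge, at B3LYP-D3(BJ)/def2-SVP.

I take the atoms one at a time. The nitrogen has -0.32 e on N6 at the reactant end of the path and -0.26 e on N6 at the transition state. The oxygen has -0.35 e on O3 at the reactant end of the path and -0.44 e on O3 at the transition state. The acyl carbon has 0.53 e on C9 at the reactant end of the path and 0.49 e on C9 at the transition state.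

Now the bonds themselves. For the pair that forms and breaks, the calculation has an N6-C9 bond order of 0.44 and an O3-C9 bond order of 0.51. The pair around C4 shows a C4-O3 bond order of 1.26 and a C4-N6 bond order of 1.57.

How far has each bond come? N6-C9 has made 40% of its change in bond order. O3-C9 has made 47% of its change in bond order. On average the two forming and breaking bonds stand at 43% of their change in bond order. The same structure has a synchronicity of 0.92 at the transition state. The blind forecast that the transition state would be central holds: this is a central transition state.

One question remains: how high is the climb? The level is PBE0-D3(BJ)/def2-TZVP//B3LYP-D3(BJ)/def2-SVP in the gas phase, the energies are given in electronic energy and a barrier is counted from the minimum at the reactant end of the path, unless something else is named.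

I fix the two ends of the step. The calculation comes to a reaction energy that comes to -18.3 kcal/mol in electronic energy between the minima at the two ends of the path at PBE0-D3(BJ)/def2-TZVP//B3LYP-D3(BJ)/def2-SVP in the gas phase.

Now the pass between them. Level after level on the same structures (the saddle point and the minima on both sides, from B3LYP-D3(BJ)/def2-SVP), the barrier in electronic energy above the minimum at the reactant end of the path in the gas phase reads 16.2 kcal/mol at B3LYP-D3(BJ)/def2-SVP, 16.7 kcal/mol at B3LYP-D3(BJ)/def2-TZVP, 15.3 kcal/mol at PBE0-D3(BJ)/def2-SVP, 17.2 kcal/mol at ωB97X-D/def2-SVP and 15.8 kcal/mol at PBE0-D3(BJ)/def2-TZVP. The blind forecast of 28.0 kcal/mol for the barrier in electronic energy above the minimum at the reactant end of the path at PBE0-D3(BJ)/def2-TZVP//B3LYP-D3(BJ)/def2-SVP in the gas phase was 12.2 kcal/mol too high.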